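Rings first, as your question about the turning bond starts there. In `c1ccc(-c2c[n:6]3c(n2)s[cH:8][c:5]3-[c:4]2[cH:2]ccc[c:3]2[Cl:1])cc1` (molecule A), a benzene ring carrying a chlorine is joined by the single bond C4-C5 to a five-membered ring holding a sulfur and a nitrogen. That ring shares an edge with another five-membered ring, which holds a second nitrogen and bears a phenyl group. In `COc1cccc(/C=C/C(=O)O[CH2:16][c:15]2c(=O)[nH]c3ccc(Cl)c[c:11]3[c:12]2-[c:13]2[c:9](Cl)ccc[cH:14]2)c1` (molecule B), a benzene ring carrying a chlorine is joined by the single bond C12-C13 to a six-membered ring holding an amide nitrogen and a carbonyl group. That ring is fused to a chlorinated benzene ring, and the methylene on C15 carries an ester leading through an alkene to a methoxy-substituted benzene ring.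

Each shows a rotation about the bond between two aromatic rings, by way of the flat form. All the figures here share a single origin. OrbMol v2, a neural network potential, gave the geometries and energies. Read the neighbours of each joint before anything else. Around C4-C5 of molecule A, N6 belongs to a fused ring, C8 bears a hydrogen, C3 bears a chlorine and C2 bears a hydrogen. Around C12-C13 of molecule B, C9 bears a chlorine, C14 bears a hydrogen, C15 bears a methylene carbon and C11 belongs to a fused ring. Alike in both is the benzene side of the joint, with its chlorine beside the axis; the partner ring is five-membered in molecule A and six-membered in molecule B. The molecules differ in more than the groups next to the axis.

Now follow molecule A through its turn. In the flat form of molecule A C3 lines up with C8, and C2 with N6. The twist of one ring against the other of molecule A goes from about 50° in the first minimum to 0° at the transition state and to about 50° in the second minimum. On the edge where C3 of molecule A faces C8, the closest contact at the transition state is Cl1···H8 at 2.33 Å. Energies need a reference point. All is gas phase and electronic energy, with the first minimum as the zero. The turn crosses a saddle point 7.6 kcal/mol above the start for molecule A. End minus start of molecule A is 0.0 kcal/mol, too little to call one the lower.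

Next comes molecule B. Going through the plane brings C15 of molecule B past C14 and C11 past C9. At the transition state the angle between the two ring planes of molecule B comes to 16°; it is about 75° in the first minimum and about 85° in the second minimum. Where C15 of molecule B passes C14, H16···H14 closes to 1.95 Å at the transition state. End minus start of molecule B comes to 0.9 kcal/mol, and the two count as level. The passage costs a barrier of 36.3 kcal/mol for molecule B. One starting conformer of each molecule was followed. Now set the pair side by side. Molecule A passes over a barrier 28.7 kcal/mol lower than that of molecule B. Keep the extent of the search in view as well. One saddle point was located for each molecule, and no further one was sought. Finally, a word on what stands behind those energies. The potential was fitted to reproduce ωB97M-V/def2-TZVPD.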